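The forecaster had the structures, the bonds that change, the level and the medium. It had no number of the calculation. I start from the same place.

The step as drawn: `Fc1c(F)c(F)c(-c2cc[c:4]([N:2]=[N+:1]=[N-:7])[n:5]c2)c(F)c1F>>Fc1c(F)c(F)c(-c2cc[c:4]3[n:2][n:1][n:7][n:5]3c2)c(F)c1F`.

The step drawn here, read from left to right, is an azide-tetrazole ring closure.

I read the left side first. C4 carries the azide through N2. N5 is the ring nitrogen right beside C4. N1 is the middle of the azide and bears the formal plus. N7 is its far end and bears the formal minus. The pentafluorophenyl group hangs on the same ring. I read the right side next. N5-N7 forms. Nothing breaks as drawn. The product has a five-membered ring fused onto the six-membered one, and its formal charges are gone. Two more bonds are in play, C4-N2 and N1-N7. I note them and move on.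

Now the forecaster's reasoning, kept short. The forecaster reasoned that the lone pair on N5 would supply the electrons for the new bond. It expected the azide to bend so that N7 could reach N5. The forecaster thought the pentafluorophenyl group would draw electrons out of the ring. That should weaken N5 as a donor and should raise the barrier somewhat. The forecaster guessed a figure for the barrier from that. The forecaster reasoned that much of the work would lie in bending the azide, so N5-N7 should still be long at the transition state. The forecaster reasoned that the bending and the partial bond formation would both be substantial. It concluded that the transition state would be central.

I turn to the calculation. Is there a saddle point at all? The calculation locates one with a single imaginary frequency of 270i cm-1. The path has a single stage.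

Energies need a convention, and I fix it once: energies are given in electronic energy at M06-2X/def2-TZVP//B3LYP-D3(BJ)/def2-SVP in the gas phase, unless something else is named, and a barrier is counted from the minimum at the reactant end of the path.

How high is the climb? The calculation arrives at a 24.0 kcal/mol barrier in electronic energy above the minimum at the reactant end of the path at M06-2X/def2-TZVP//B3LYP-D3(BJ)/def2-SVP in the gas phase. The blind forecast of 22.0 kcal/mol for the barrier in electronic energy above the minimum at the reactant end of the path at M06-2X/def2-TZVP//B3LYP-D3(BJ)/def2-SVP in the gas phase came out 2.0 kcal/mol too low, which counts as a hit.

Now the two ends of the path. The step comes with a -0.5 kcal/mol reaction energy in electronic energy between the minima at the two ends of the path at M06-2X/def2-TZVP//B3LYP-D3(BJ)/def2-SVP in the gas phase.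

I go to the new bond itself. The optimised path ends with N5-N7 at 1.35 Å at the product end of the path. Its saddle point has N5-N7 at 1.97 Å at the transition state. The forecast of 1.90 Å for N5-N7 came out 0.07 Å too short, which counts as a hit.

Lengths cover one bond, and I want all three. By bond order is meant the Wiberg bond order in the IAO basis, by charge the IAO charge, at B3LYP-D3(BJ)/def2-SVP. The three bonds in play show an N5-N7 bond order of 0.46 at the transition state, a C4-N2 bond order of 1.20 and an N1-N7 bond order of 2.09.

Charges come next, each atom at both points. The ring nitrogen has -0.31 e on N5 at the reactant end of the path and -0.17 e on N5 at the transition state. The azide terminus has -0.12 e on N7 at the reactant end of the path and -0.06 e on N7 at the transition state.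

One question remains: how far has the new bond come? N5-N7 has covered 38% of the way to its product bond order. The blind forecast that the transition state would be central does not hold: the transition state is early.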